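Notes to self on the step `C=CC[N+:6](=[CH2:9])[O-:4].C[C:8]#[C:1]C(F)(F)F>>C=CC[N:6]1[CH2:9][C:1](C(F)(F)F)=[C:8](C)[O:4]1`. Start with what is drawn. In `C=CC[N+:6](=[CH2:9])[O-:4]` the nitrogen N6 carries an allyl group, a formally negative oxygen O4 and a double bond to the unsubstituted methylene carbon C9; N6 itself is formally positive. In `C[C:8]#[C:1]C(F)(F)F` the alkyne carbon C1 bears the trifluoromethyl group and C8 bears a methyl group. Two new bonds are needed: C9-C1 forms and O4-C8 forms. That closes a ring, and the product is `C=CCN1CC(C(F)(F)F)=C(C)O1`. At the saddle point the reacting atoms form a ring of five atoms.

What would one say without numbers? The forecaster reasoned that the trifluoromethyl group should make the alkyne easier to attack than a plain one. It reasoned that bending the linear alkyne should still cost something. The open methylene end was expected to add no further penalty. For the reaction energy the forecaster argued that trading pi bonds for two sigma bonds should release a lot of energy, and it thought that ring formation would take back only a small part.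

Convention before any energy: barriers are counted from the complex of the two partners; unless something else is named they are given in electronic energy, in the gas phase, at ωB97M-V/def2-TZVP//B3LYP-D3(BJ)/def2-SVP. For this saddle point the calculation finds a barrier in electronic energy above the complex of the two partners at ωB97M-V/def2-TZVP//B3LYP-D3(BJ)/def2-SVP in the gas phase that comes to 13.7 kcal/mol. The blind forecast of 14.0 kcal/mol for the barrier in electronic energy above the complex of the two partners at ωB97M-V/def2-TZVP//B3LYP-D3(BJ)/def2-SVP in the gas phase came out 0.3 kcal/mol too high, which counts as a hit.

Now walk through the kinds of energy. Zero-point energy is the vibrational energy that a molecule keeps even in its lowest vibrational state. On adding it, going from electronic energy to electronic energy with zero-point energy at B3LYP-D3(BJ)/def2-SVP in the gas phase moves the barrier, counted from the complex of the two partners, by 0.4 kcal/mol, which counts as about the same. For the thermal step, going from electronic energy to enthalpy at B3LYP-D3(BJ)/def2-SVP in the gas phase moves the barrier, counted from the complex of the two partners, by 0.6 kcal/mol, which counts as about the same. Next kind: going from electronic energy to free energy (harmonic, 1 atm) at B3LYP-D3(BJ)/def2-SVP in the gas phase raises the barrier, counted from the complex of the two partners, by 2.9 kcal/mol. The value to write down is a barrier in free energy (harmonic, 1 atm) above the complex of the two partners at ωB97M-V/def2-TZVP//B3LYP-D3(BJ)/def2-SVP in the gas phase that comes to 16.7 kcal/mol. With the other treatment of the low modes I get a barrier in free energy (low modes after Grimme, 1 atm) above the complex of the two partners at ωB97M-V/def2-TZVP//B3LYP-D3(BJ)/def2-SVP in the gas phase that comes to 15.7 kcal/mol. Changing the standard state leaves a barrier in free energy (low modes after Grimme, 1 M) above the complex of the two partners at ωB97M-V/def2-TZVP//B3LYP-D3(BJ)/def2-SVP in the gas phase that comes to 15.7 kcal/mol.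

Other end of the path: the blind forecast of -40.0 kcal/mol for the reaction energy in electronic energy between the minima at the two ends of the path at ωB97M-V/def2-TZVP//B3LYP-D3(BJ)/def2-SVP in the gas phase came out 11.6 kcal/mol too high.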